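What a forecaster could see of this case was the structures, the bonds that change, the level, the medium and the question asked; what it could not see was any number of the calculation. The step as drawn is `COB(OC)[C@@H]1[C@@H](C)[C@H:7]2[CH:6]=[CH:3][C@@H:4]1[C:5](=O)[O:1]2>>O=[C:5]=[O:1].COB(OC)[C@@H]1[C@@H](C)[CH:7]=[CH:6][CH:3]=[CH:4]1`. As drawn, from left to right, this step is a retro-Diels-Alder loss of carbon dioxide from the bicyclic adduct of a 2-pyrone and an alkene.

The drawing can be read atom by atom. The reactant holds a six-membered carbon ring with one double bond, C3-C6. C4 and C7 flank that double bond, and they are the two bridgeheads of the bicycle. The bridge between them holds the carbonyl carbon C5 and the ring oxygen O1. The two remaining ring carbons are bonded to each other and complete the six-membered ring between C4 and C7. The one next to C4 bears the boronate ester group, and the one next to C7 bears a methyl group.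

Two bonds break as drawn, C4-C5 and C7-O1, and the bridge leaves as carbon dioxide. C3-C6 drops to a single bond. C4-C3, C6-C7 and O1-C5 each rise to a double bond, and the six-membered ring leaves the step as the cyclohexadiene `COB(OC)[C@H]1C=CC=C[C@@H]1C`. What the drawing leaves open is how high the top of the path stands and how far each bond has gone when it is reached.

The forecaster reasoned toward three things: a barrier, the lengths of the two breaking bonds and the look of the transition state. It expected the two bonds to stretch to different degrees. The forecaster argued that the polar carbon-oxygen bond should be helped along by carboxylate-like character developing on the leaving fragment and by allyl-type delocalization over C7, C6 and C3. The forecaster concluded that this bond should lengthen less on the way to the transition state. The forecaster thought that the purely covalent C4-C5 would need more stretching to become a partial bond. C7-O1 was therefore expected to stand the shorter of the two at the saddle point. The forecaster judged the barrier from the class of the step. The forecaster pictured two bonds loosening at once in a rigid bicycle and expected that to give a central transition state.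

The calculation takes up the energies next. The level is ωB97M-V/def2-TZVP//B3LYP-D3(BJ)/def2-SVP in the gas phase and the energies are given in electronic energy, unless something else is named; a barrier is counted from the reactant at its lowest located minimum. For the whole change, the calculation gives a -0.8 kcal/mol reaction energy in electronic energy between the separate, relaxed molecules of the two sides at ωB97M-V/def2-TZVP//B3LYP-D3(BJ)/def2-SVP in the gas phase. How high is the saddle point? With the saddle point and the minima on both sides kept as optimised at B3LYP-D3(BJ)/def2-SVP, the barrier in electronic energy above the reactant at its lowest located minimum in the gas phase comes to 31.2 kcal/mol at B3LYP-D3(BJ)/def2-SVP, 37.8 kcal/mol at M06-2X/6-311+G(d,p), 40.1 kcal/mol at M06-2X/6-31G(d), 36.3 kcal/mol at ωB97X-D/def2-TZVP and 38.1 kcal/mol at ωB97M-V/def2-TZVP. The blind forecast of 30.0 kcal/mol for the barrier in electronic energy above the reactant at its lowest located minimum at ωB97M-V/def2-TZVP//B3LYP-D3(BJ)/def2-SVP in the gas phase was 8.1 kcal/mol too low.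

The medium is the next variable. Going from the gas phase to a conductor-like polarizable continuum model of acetonitrile at B3LYP-D3(BJ)/def2-SVP, in electronic energy, lowers the barrier, counted from the reactant at its lowest located minimum, by 2.3 kcal/mol. Going from the gas phase to the SMD (solvation model based on density) continuum model of acetonitrile at B3LYP-D3(BJ)/def2-SVP, in electronic energy, lowers the barrier, counted from the reactant at its lowest located minimum, by 1.8 kcal/mol.

The structure at the top of the path comes next. The saddle point has a single imaginary frequency of 473i cm-1, and the path runs in one stage. The carbon-carbon bond starts from a C4-C5 distance of 1.53 Å at the reactant end of the path and reaches a C4-C5 distance of 1.77 Å at the transition state. The forecast of 2.30 Å for C4-C5 was 0.53 Å too long. The carbon-oxygen bond starts from a C7-O1 distance of 1.45 Å at the reactant end of the path and reaches a C7-O1 distance of 2.23 Å at the transition state. The forecast of 2.05 Å for C7-O1 was 0.18 Å too short. A further view comes from the motion across the saddle point: of the stretching of the two breaking bonds in the imaginary mode, C4-C5 makes up 62%.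

Distances are one measure, and electron sharing is another: bond orders are Wiberg bond orders in the IAO basis and charges are IAO charges, at B3LYP-D3(BJ)/def2-SVP. The two breaking bonds stand at a C4-C5 bond order of 0.61 at the transition state and a C7-O1 bond order of 0.25. Around the ring, the optimised structure has a C4-C3 bond order of 1.27, a C6-C7 bond order of 1.44 and a C3-C6 bond order of 1.45. The bridge has an O1-C5 bond order of 1.53. Put as progress, C4-C5 stands at 35% of its change in bond order, and C7-O1 stands at 73% of its change in bond order. Along the path C7-O1 changes before C4-C5. The two breaking bonds have made 54% of their change in bond order on average at the transition state. The blind forecast that the transition state would be central holds: this is a central transition state.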